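Let us put the step on the board with its reacting atoms labelled: `c1([c:2]c([nH]c(=O)c1-c1ccccc1)CCC(C)C)OC[CH:4]=[CH2:3]>>c1ccccc1-c1c2[c:2]([CH2:3][CH:4]CO2)c([nH]c1=O)CCC(C)C`. C2 is a ring carbon that carries the radical, and it has two ring neighbours: one bears the isopentyl chain and the other bears the allyloxy group. One ring position past that oxygen-bearing carbon stands the phenyl group. In the allyl group, C3 is the terminal methylene and C4 is the inner alkene carbon. The drawing shows a closure of a six-membered ring by an aryl radical onto an allyl group. One bond has to form, C3-C2, and C3-C4 becomes single, which leaves the radical on C4.

What would we expect from the drawing alone? The forecaster reasoned that an aryl radical is very reactive. The forecaster argued that trading an alkene pi bond for a strong carbon-carbon bond should be strongly exothermic. It expected an early transition state from this. The forecaster thought the tether should add a penalty because the allyl chain would have to twist for the radical to reach C3. The forecaster judged that an early transition state should keep the forming bond long, with the ring constraint shortening it slightly.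

Now to the saddle point, where the calculation shows C3-C2 at 2.34 Å at the transition state. The forecast of 2.32 Å for C3-C2 proved 0.02 Å too short. For the alkene bond, we set the calculated structures side by side and write down C3-C4 at 1.32 Å at the path's start, C3-C4 at 1.34 Å in the transition state and C3-C4 at 1.49 Å in the path's last minimum. The new bond comes out as C3-C2 at 1.51 Å at the product end.

What is the barrier? Counting starts at the reactant-side minimum, in gas-phase electronic energy. OrbMol v2 (a neural network potential) gave both energies and geometries. The calculation arrives at a barrier that comes to 8.4 kcal/mol. The blind guess of 7.0 kcal/mol for the barrier lay 1.4 kcal/mol too low. We close the board with a reaction energy of -37.4 kcal/mol between the path's two minima. The barrier belongs to one initial conformer. The potential mimics ωB97M-V in def2-TZVPD.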